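Student: How high is the barrier when these two molecules join into a ring, and what does the transition state look like?

Tutor: Let us start where a forecaster started who saw nothing but the drawn structures. The forecaster thought at once of a dipole adding across an alkene that carries an aldehyde group. It reasoned that the aldehyde would pull the empty orbital of the alkene down, so that the filled orbital of the three-nitrogen unit should be the one that gives. The forecaster argued that the empty orbital would weigh most on the carbon bearing the methyl group, and that the nitrogen bearing the aryl ring should be the end most ready to attack. From this it expected the bond between those two atoms to be the shorter of the two new contacts at the transition state, and the other contact to be the longer. The forecaster pictured a polarized, uneven bonding situation, and it expected this to keep the transition state at the middle of the path. For the barrier, the forecaster assumed an electronic part and expected a cost for joining two molecules to come on top.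

Now the structures themselves, with names for the molecules: partner A is `Cc1ccc([N:7]=[N+:8]=[N-:5])cc1`, which bears N5, N7 and N8, and partner B is `C/[CH:3]=[CH:4]/C=O`, which bears C3 and C4. The whole change reads `Cc1ccc([N:7]=[N+:8]=[N-:5])cc1.C/[CH:3]=[CH:4]/C=O>>Cc1ccc([N:7]2[N:8]=[N:5][C@@H:4](C=O)[C@@H:3]2C)cc1`. Two bonds form, N7-C3 and N5-C4, and with N8 between the two nitrogen ends the product `Cc1ccc(N2N=N[C@@H](C=O)[C@@H]2C)cc1` holds a ring of three nitrogens and two carbons. The reacting atoms form a ring of five atoms at the transition state, and the arrangement treated is the one with the aldehyde's carbonyl group s-cis to the reacting C3-C4 double bond.

Take the geometry next. The optimised saddle point has N7-C3 at 2.00 Å at the transition state. On that contact, the forecast of 2.12 Å for N7-C3 was 0.12 Å too long, which counts as a hit. The second contact is found as N5-C4 at 2.24 Å. The forecast of 2.40 Å for N5-C4 was 0.16 Å too long.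

How far have the bonds come at that point? A word on the measures: the charges are IAO charges and the bond orders are of Wiberg's kind, in the IAO basis, at B3LYP-D3(BJ)/def2-SVP. By these measures N7-C3 stands at 44% of its change in bond order at the transition state, and N5-C4 stands at 32% of its change in bond order. In the calculation, on average the two forming bonds stand at 38% of their change in bond order. As for where the saddle point lies on the path, the blind forecast that the transition state would be central does not hold: the saddle point is early.

That leaves your question about the height. For the energies, what follows is free energy (low modes after Grimme, 1 M) at ωB97M-V/def2-TZVP on geometries from B3LYP-D3(BJ)/def2-SVP in the gas phase wherever nothing else is named, with each barrier counted from the separated molecules. The climb to the saddle point comes out as a barrier of 30.4 kcal/mol in free energy (low modes after Grimme, 1 M) above the separated molecules at ωB97M-V/def2-TZVP//B3LYP-D3(BJ)/def2-SVP in the gas phase. Regarding this height, the blind forecast of 27.0 kcal/mol for the barrier in free energy (low modes after Grimme, 1 M) above the separated molecules at ωB97M-V/def2-TZVP//B3LYP-D3(BJ)/def2-SVP in the gas phase was 3.4 kcal/mol too low.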